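`CC(C)[C:6](=[O:7])[C@@:8]([O-:1])([OH:4])[CH:3](F)F`

The bonds at issue are C3-C6, which forms, and C8-C3, which breaks, in the reaction `CC(C)[C:6](=[O:7])[C@@:8]([O-:1])([OH:4])[CH:3](F)F>>CC(C)[C@@:6]([O-:7])([C:8](=[O:1])[OH:4])[CH:3](F)F`. The step drawn here, read from left to right, is a 1,2-shift of a carbon group in the hydroxide adduct of an aliphatic 1,2-diketone, the migration step of the benzilic acid rearrangement.

In the reactant, C8 carries O1 with the negative formal charge, the hydroxyl oxygen O4, the difluoromethyl carbon C3 and the carbonyl carbon C6, which also bears an isopropyl group. In the product, the difluoromethyl carbon C3 stands on C6, O7 holds the negative formal charge, and C8 is the carbon of a carboxylic acid group. The drawing also has O1-C8 rise to a double bond, and C6-O7 drops to a single bond.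

For the discussion that follows, charges are IAO charges and bond orders are Wiberg bond orders in the IAO basis, at B3LYP-D3(BJ)/ma-def2-SVP (with p functions on hydrogen). The structures leave several matters open. Does C3 pass from C8 to C6 in one movement, or does the path hold an intermediate? How long are the two bonds at the saddle point, how far has each changed, and where between reactant and product does that point lie?

Along the path the bonds change in one stage. The optimised saddle point has 2.27 Å for C3-C6 and 2.18 Å for C8-C3 at the transition state. The two ends of the path have a C8-C3 distance of 1.56 Å at the reactant end of the path and a C3-C6 distance of 1.56 Å at the product end of the path. Bond orders describe the same passage: the saddle point carries a bond order of 0.25 for C3-C6 at the transition state and a bond order of 0.29 for C8-C3. In terms of progress, C3-C6 stands at 26% of its change in bond order, and C8-C3 stands at 68% of its change in bond order. At the transition state, C8-C3 is further along than C3-C6. Over the pair, on average the two forming and breaking bonds stand at 47% of their change in bond order at the transition state; this is a central transition state.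

What of the two carbon-oxygen bonds whose drawn order changes? At the saddle point the calculation finds a bond order of 1.52 for O1-C8 at the transition state and a bond order of 1.57 for C6-O7.

How does the charge on the carbon in transit stand at the two points? The calculation assigns C3 with a charge of 0.40 e at the reactant end of the path and C3 with a charge of 0.23 e at the transition state.

How high is this passage, and how much does the choice of functional matter to the answer? For the energies, unless something else is named, barriers are counted from the reactant at its lowest located minimum and given in free energy (low modes after Grimme, 1 M), in a conductor-like polarizable continuum model of water, at B3LYP-D3(BJ)/def2-TZVP//B3LYP-D3(BJ)/ma-def2-SVP (with p functions on hydrogen); the geometries were optimised in that medium too. Across the functionals examined, level after level on the same structures (the saddle point and the minima on both sides, from B3LYP-D3(BJ)/ma-def2-SVP (with p functions on hydrogen)), the barrier in free energy (low modes after Grimme, 1 M) above the reactant at its lowest located minimum in a conductor-like polarizable continuum model of water reads 22.4 kcal/mol at B3LYP-D3(BJ)/ma-def2-SVP (with p functions on hydrogen), 23.3 kcal/mol at PBE0-D3(BJ)/def2-TZVP, 26.6 kcal/mol at ωB97M-V/def2-TZVP, 25.4 kcal/mol at ωB97X-D/def2-TZVP and 21.5 kcal/mol at B3LYP-D3(BJ)/def2-TZVP.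

Where, finally, does the step end? The computed balance between the two sides is a reaction energy of -1.9 kcal/mol at B3LYP-D3(BJ)/def2-TZVP//B3LYP-D3(BJ)/ma-def2-SVP (with p functions on hydrogen) in a conductor-like polarizable continuum model of water, in free energy (low modes after Grimme, 1 M), between the reactant and the product, each at its lowest located minimum.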